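Which groups sit on the reacting atoms of `C/[CH:7]=[CH:6]/[CH:3]=[CH:1]/CO.CNC(=O)[CH:9]=[CH2:5]>>CNC(=O)[C@@H:9]1[C@@H:7](C)[CH:6]=[CH:3][C@@H:1](CO)[CH2:5]1`? C7 carries a methyl group, C1 carries a hydroxymethyl group, C9 carries the methylcarbamoyl group, and C5 is a methylene end.

The step drawn here, read from left to right, is a Diels-Alder reaction.

Which bonds change? Two bonds form, C1-C5 and C7-C9, so a six-membered ring closes. C9-C5, C7-C6 and C3-C1 each drop to a single bond, and C6-C3 rises to a double bond. The transition state taken here is exo, with the amide carbonyl group s-cis to the reacting C9-C5 double bond.

What might the structures alone suggest? The forecaster reasoned that the amide would activate the alkene only mildly. It expected the groups on C1 and C7 to push the barrier a little above that of an unsubstituted diene. The forecaster judged that the step should release much energy, because two pi bonds would become two sigma bonds. The methyl group and the amide on neighbouring carbons should trim that gain slightly.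

How high is the barrier? Unless something else is named, barriers are counted from the separated molecules and given in electronic energy, in the gas phase, at ωB97M-V/def2-TZVP//B3LYP-D3(BJ)/def2-SVP. For this saddle point the calculation places a barrier that comes to 16.9 kcal/mol in electronic energy above the separated molecules at ωB97M-V/def2-TZVP//B3LYP-D3(BJ)/def2-SVP in the gas phase. The blind forecast of 22.0 kcal/mol for the barrier in electronic energy above the separated molecules at ωB97M-V/def2-TZVP//B3LYP-D3(BJ)/def2-SVP in the gas phase turned out 5.1 kcal/mol too high.

What happens when the bare electronic energy gives way to other kinds of energy? With zero-point energy included, the same saddle point has a barrier that comes to 19.0 kcal/mol in electronic energy with zero-point energy above the separated molecules at ωB97M-V/def2-TZVP//B3LYP-D3(BJ)/def2-SVP in the gas phase. The enthalpy of activation is the heat content of the transition state minus that of the reactants at the chosen temperature, with the thermal energy of motion counted in. In enthalpy the saddle point has a barrier that comes to 18.0 kcal/mol in enthalpy above the separated molecules at ωB97M-V/def2-TZVP//B3LYP-D3(BJ)/def2-SVP in the gas phase. Passing to free energy brings a barrier that comes to 32.6 kcal/mol in free energy (harmonic, 1 atm) above the separated molecules at ωB97M-V/def2-TZVP//B3LYP-D3(BJ)/def2-SVP in the gas phase. The low modes after Grimme give a barrier that comes to 33.3 kcal/mol in free energy (low modes after Grimme, 1 atm) above the separated molecules at ωB97M-V/def2-TZVP//B3LYP-D3(BJ)/def2-SVP in the gas phase. A new standard state brings a barrier that comes to 30.7 kcal/mol in free energy (harmonic, 1 M) above the separated molecules at ωB97M-V/def2-TZVP//B3LYP-D3(BJ)/def2-SVP in the gas phase. With both treatments in place, the saddle point has a barrier that comes to 31.5 kcal/mol in free energy (low modes after Grimme, 1 M) above the separated molecules at ωB97M-V/def2-TZVP//B3LYP-D3(BJ)/def2-SVP in the gas phase.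

From where does the count begin? The two partners can also meet first in a complex, and from there the calculation places a barrier that comes to 23.2 kcal/mol in electronic energy above the complex of the two partners at ωB97M-V/def2-TZVP//B3LYP-D3(BJ)/def2-SVP in the gas phase. The same complex, taken in free energy, has a barrier that comes to 25.1 kcal/mol in free energy (low modes after Grimme, 1 M) above the complex of the two partners at ωB97M-V/def2-TZVP//B3LYP-D3(BJ)/def2-SVP in the gas phase.

Where does the step lead? The path has a reaction energy that comes to -30.8 kcal/mol in electronic energy between the minima at the two ends of the path at B3LYP-D3(BJ)/def2-SVP in the gas phase. The path also has a reaction energy that comes to -36.9 kcal/mol in electronic energy between the minima at the two ends of the path at ωB97M-V/def2-TZVP//B3LYP-D3(BJ)/def2-SVP in the gas phase. The step has a reaction energy that comes to -45.8 kcal/mol in electronic energy between the separate, relaxed molecules of the two sides at ωB97M-V/def2-TZVP//B3LYP-D3(BJ)/def2-SVP in the gas phase. The blind forecast of -40.0 kcal/mol for the reaction energy in electronic energy between the separate, relaxed molecules of the two sides at ωB97M-V/def2-TZVP//B3LYP-D3(BJ)/def2-SVP in the gas phase turned out 5.8 kcal/mol too high.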